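What can be read off the drawing before any number is asked for? The reactant `C[CH:1](C)[C:3](O)(O)[O:2][CH3:9]` has a central carbon, C3, that bears two hydroxyl groups, a methoxy group through O2, and an isopropyl group through C1. C1 itself carries two methyl groups and one hydrogen. The methoxy carbon C9 sits on O2 and holds H9. The products are `[CH2:9]=[O+:2][C-:3](O)O`, drawn with a negative formal charge on C3 and a positive one on O2, and propane, `C[CH2:1]C`. To get there, C3-C1 breaks, C9-H9 breaks and C1-H9 forms. The atoms H9, C9, O2, C3 and C1 make up a ring of five atoms at the transition state.

What would one expect from that alone? The forecaster reasoned that a ring of five atoms would be a cramped arrangement for handing over a hydrogen. It reasoned that the charged product would lie high in energy, so the barrier should be very high and the transition state should be late. The forecaster thought that the carbon-carbon separation would come ahead of everything else, and that the hydrogen would shift only once C1 could reach H9. Within that shift the forecaster expected C9-H9 to change before C1-H9. The forecaster pictured a path that would pass a single transition state yet would run in two stages.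

None of this can be checked until the terms are fixed. For the energies, the level is B3LYP-D3(BJ)/def2-SVP in the gas phase and the energies are given in electronic energy, unless something else is named; a barrier is counted from the minimum at the reactant end of the path. For the bonds, by bond order is meant the Wiberg bond order in the IAO basis.

Where do the atoms stand at a point near the start of the stretch, and what has it cost to get there? By the calculation, 26% into the stretch of the path in which the bonds change, the electronic energy at B3LYP-D3(BJ)/def2-SVP in the gas phase stands at 49.5 kcal/mol above the minimum at the reactant end of the path; C1-H9 is 2.12 Å long (bond order 0.02), C3-C1 is 2.13 Å long (0.70), C9-H9 is 1.10 Å long (0.93).

The next thing to know is where the top of the path lies. According to the calculation, the transition state comes at 66% of the stretch of the path in which the bonds change. On the position, the blind forecast that the transition state would be late holds: judged by how far the bond changes have come, the transition state is late.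

How is the hydrogen placed between its two carbons at that top? The calculation finds that C9-H9 and C1-H9 are about equally far along at the transition state. The same question can be put for the whole path. There C9-H9 reaches half of its change at 63% of the stretch of the path in which the bonds change, and C1-H9 reaches half of its change at 63% of that stretch. On the sequence, the blind forecast that C9-H9 would change before C1-H9 along the path does not hold: along the path C9-H9 and C1-H9 change together. For the carbon-carbon bond the calculation says that C3-C1 reaches half of its change at 54% of the stretch of the path in which the bonds change. On the shape of the path, the blind forecast that the path would run in two stages does not hold: along the path the bonds change in one stage.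

What is left of the old bonds near the product end, and where does the energy stand there? By the calculation, 98% into the stretch of the path in which the bonds change, the electronic energy at B3LYP-D3(BJ)/def2-SVP in the gas phase stands at 81.3 kcal/mol above the minimum at the reactant end of the path; C1-H9 is 1.11 Å long (bond order 0.85), C3-C1 is 2.73 Å long (0.03), C9-H9 is 1.95 Å long (0.09).

How high is the top itself? The calculation gives a barrier of 88.7 kcal/mol in electronic energy above the minimum at the reactant end of the path at B3LYP-D3(BJ)/def2-SVP in the gas phase. On the same geometries a second level gives a barrier of 96.5 kcal/mol in electronic energy above the minimum at the reactant end of the path at ωB97M-V/def2-TZVP//B3LYP-D3(BJ)/def2-SVP in the gas phase. As for the height, the blind forecast of 72.0 kcal/mol for the barrier in electronic energy above the minimum at the reactant end of the path at B3LYP-D3(BJ)/def2-SVP in the gas phase came out 16.7 kcal/mol too low.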